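The forecaster could see the structures and which bonds change. It could see no number of the calculation.

The step as drawn is `CCC(=O)c1c[c:4]([O:2][CH2:7][CH:5]=[CH2:3])[cH:10][cH:6][cH:8]1>>CCC(=O)C1=C[C:4](=[O:2])[C@@H:10]([CH2:3][CH:5]=[CH2:7])[CH:6]=[CH:8]1`. The step drawn here, read from left to right, is a Claisen-type [3,3]-sigmatropic rearrangement of an allyl vinyl or allyl aryl ether, sulfide or amine.

What can be read from the drawing? O2 joins the ring carbon C4 to C7, the methylene end of an allyl group, and C10 is a ring carbon bonded to C4. The propionyl group stands on the ring carbon para to C10 and meta to C4. C10-C3 forms and O2-C7 breaks. C4-O2 rises to a double bond, so C4 carries the oxygen as a carbonyl group. C7-C5 rises to a double bond and C5-C3 drops to a single bond. In the ring, C10-C4 and C10-C6 drop to single bonds and C6-C8 rises to a double bond.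

What should the saddle point look like? The forecaster reasoned that the ring would spend its aromatic sextet in this step. It reasoned that the saddle point would be loose, with the breaking bond stretched and the forming bond still long. The forecaster argued that the propionyl group would draw density from C10 and raise the barrier a little. It judged that a boat arrangement would be looser than a chair and lie above it in energy. The forecaster guessed one figure for the barrier and one length for each of C10-C3 and O2-C7. The forecaster concluded that the transition state would be central.

How high is the climb? Unless something else is named, an energy here is a free energy (harmonic, 1 M) at M06-2X/def2-TZVP on geometries from B3LYP-D3(BJ)/def2-SVP in the gas phase, and a barrier is counted from the minimum at the reactant end of the path. Keeping the structures of the saddle point and of the minima on both sides as B3LYP-D3(BJ)/def2-SVP gave them, the barrier in free energy (harmonic, 1 M) above the minimum at the reactant end of the path in the gas phase is 36.8 kcal/mol at B3LYP-D3(BJ)/def2-SVP, 35.4 kcal/mol at B3LYP-D3(BJ)/6-31G(d), 34.6 kcal/mol at B3LYP-D3(BJ)/def2-TZVP, 38.7 kcal/mol at PBE0-D3(BJ)/def2-TZVP and 45.1 kcal/mol at M06-2X/def2-TZVP. The blind forecast of 37.0 kcal/mol for the barrier in free energy (harmonic, 1 M) above the minimum at the reactant end of the path at M06-2X/def2-TZVP//B3LYP-D3(BJ)/def2-SVP in the gas phase lies 8.1 kcal/mol under the calculated value.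

And the two ends of the path? The step carries a 13.0 kcal/mol reaction energy in free energy (harmonic, 1 M) between the minima at the two ends of the path at M06-2X/def2-TZVP//B3LYP-D3(BJ)/def2-SVP in the gas phase.

What do the two bonds measure at the saddle point? The saddle point has a boat shape and carries a single imaginary frequency of 346i cm-1. The new bond finishes as C10-C3 measuring 1.57 Å at the product end of the path; on the way there, the optimised structure has C10-C3 measuring 2.26 Å at the transition state. The forecast of 2.25 Å for C10-C3 is 0.01 Å shorter than the calculated value and counts as a hit.

The breaking bond starts as O2-C7 measuring 1.42 Å at the reactant end of the path, and the saddle point has O2-C7 measuring 2.22 Å at the transition state. The forecast of 1.95 Å for O2-C7 is 0.27 Å shorter than the calculated value.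

What happens in the bonds around these two? The bond orders are of Wiberg's kind, in the IAO basis and the charges are IAO charges, at B3LYP-D3(BJ)/def2-SVP. Around the oxygen and the allyl fragment, the saddle point has C4-O2 with a bond order of 1.47 at the transition state, C7-C5 with a bond order of 1.54 and C5-C3 with a bond order of 1.42. Within the ring, the computed structure has C10-C4 with a bond order of 1.17, C10-C6 with a bond order of 1.27 and C6-C8 with a bond order of 1.59.

Where does the charge go? The oxygen shows a charge of -0.33 e on O2 at the reactant end of the path and a charge of -0.45 e on O2 at the transition state. The carbon it leaves shows a charge of -0.04 e on C7 at the reactant end of the path and a charge of -0.16 e on C7 at the transition state.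

How far have the two main bonds come? The path has a single stage. The saddle point has C10-C3 with a bond order of 0.35 at the transition state and O2-C7 with a bond order of 0.24. C10-C3 stands at 37% of its change in bond order, and O2-C7 stands at 75% of its change in bond order. At the transition state, C10-C3 is less advanced than O2-C7. The two forming and breaking bonds have made 56% of their change in bond order on average at the transition state, and the calculation gives a synchronicity of 0.66 at the transition state. As for the position of the saddle point on the path, the blind forecast that the transition state would be central holds: the saddle point is central.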